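`CC[C:9]#[N+:1][O-:8].C[C:5]1=[CH:3]CCC1=O`

C5 carries a methyl group and is bonded directly to the carbonyl carbon of a ring ketone. C3, at the other end of the double bond from C5, carries one hydrogen and is bonded to a ring methylene group. The ring is `C[C:5]1=[CH:3]CCC1=O`, a methyl-substituted cyclopentenone, and it holds five carbons: C5, C3, two methylene groups and the carbonyl carbon. Its partner is propionitrile oxide, `CC[C:9]#[N+:1][O-:8]`, an open chain. In it, C9 carries an ethyl group and is triply bonded to N1, and N1 is bonded to the end oxygen, O8. As drawn, N1 has a formal positive charge and O8 a formal negative charge.

In this step, two bonds form between the molecules. C9-C5 forms at the ring carbon with the methyl group, and O8-C3 forms at the ring carbon with the hydrogen. C5-C3 drops to a single bond, and C9-N1, triple as drawn in the reactant, is drawn double in the product. At the transition state, C9, N1, O8, C3 and C5 form a ring of five atoms.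

The product is `CC[C:9]1=[N:1][O:8][C@H:3]2CCC(=O)[C@@:5]12C`, with two rings of five atoms that share C3 and C5. The new ring runs through C9, N1, O8, C3 and C5, with nitrogen and oxygen side by side. The ethyl group stays on C9, now a member of that ring. The methyl group stays on C5, whose four neighbours are now all carbons: the methyl carbon, C9, C3 and the carbonyl carbon. The ketone stays in the old ring, right beside C5. C3 keeps its hydrogen and its ring methylene neighbour and now also carries O8.

34 reactions that we have computed ourselves make up a card of this reaction's class: each, as drawn, a 1,3-dipolar cycloaddition of a nitrile oxide to an alkene, each with a path that joins its two ends; all of them pair a nitrile oxide with a cyclic enone, come from parent structures in which the group on the nitrile oxide's carbon and the group on the double-bond carbon beside the carbonyl carbon of the cyclopentenone are varied, and have 10 to 12 non-hydrogen atoms in all. Energies are electronic energies at ωB97M-V/def2-TZVP//B3LYP-D3(BJ)/def2-SVP in the gas phase; a barrier counts from the separated molecules. The card's barriers have a median of 12.2 kcal/mol; eight of ten lie between 8.8 kcal/mol and 15.0 kcal/mol. The card's test on itself: each member is left out in turn and given the median of the others; the mean absolute error is 2.3 kcal/mol, and 41% of the estimates lie within two kcal/mol. Made without this reaction, the estimate is 12.3 kcal/mol. The calculation gives a barrier of 11.1 kcal/mol. Among the card's barriers this one lies inside the span that holds eight of ten. The estimate is 1.2 kcal/mol too high; this miss is smaller than the card's mean error, 2.3 kcal/mol. At the saddle point, C9-C5 measures 2.11 Å to 2.26 Å in eight of ten of the card's reactions, 2.21 Å by the card's estimate and 2.21 Å in the calculation; O8-C3 measures 2.16 Å to 2.56 Å in eight of ten of the card's reactions, 2.31 Å by the card's estimate and 2.16 Å in the calculation. By how far its bonds have changed, this is an early transition state.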